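The groups come straight off the drawing of `CC(=O)[N-:8]/[N+:1](C)=[N:3]/C.C1CC1[CH:7]=[CH2:2]>>CC(=O)[N:8]1[N:1](C)[N:3](C)[CH2:2][C@@H:7]1C1CC1`: an acetyl group on N8, a methyl group on N1, a methyl group on N3, a cyclopropyl group on C7, and two hydrogens on C2. The step drawn here, read from left to right, is a 1,3-dipolar cycloaddition of an azimine to an alkene. The azimine `C/[N:3]=[N+:1](\C)[N-:8]C(C)=O` is an open chain of three nitrogens, N8, N1 and N3. N8 carries the formal minus charge, N1 carries the formal plus charge, and N1 and N3 share a double bond. The alkene `[CH2:2]=[CH:7]C1CC1` has its double bond between C7 and C2 at the end of the molecule, with one hydrogen on C7 beside the cyclopropyl group. The product `CC(=O)[N:8]1[C@@H:7](C2CC2)[CH2:2][N:3](C)[N:1]1C` is a neutral ring of five atoms: three nitrogens in a row and two carbons. Two new bonds close it: N3-C2 forms at the methylene end of the alkene, and N8-C7 forms at the end that bears the cyclopropyl group. C2-C7 drops to a single bond, and N3-N1 drops to a single bond. Both formal charges are gone from the product. C7 is a drawn stereocentre, with its hydrogen, C2, N8 and the cyclopropyl group around it. Reaction energies are differences between the separate, relaxed molecules of the two sides; one set of geometries, optimised at B3LYP-D3(BJ)/def2-SVP, serves both levels; the comparison is of electronic energies in the gas phase. From M06-2X/def2-TZVP to ωB97M-V/def2-TZVP this step's reaction energy goes from -51.4 kcal/mol to -53.5 kcal/mol, a shift of -2.1 kcal/mol. Over 232 counted steps of this class, the shift has a median of -2.1 kcal/mol, eight of ten from -2.6 kcal/mol to -1.2 kcal/mol; this step, one of those counted, lies inside that span. For a further step in this class, its reaction energy at M06-2X/def2-TZVP less 2.1 kcal/mol stands for the one at ωB97M-V/def2-TZVP; the margin is 0.9 kcal/mol, as far as that span reaches from the median; it is the shift's spread that the margin measures: how near either level comes to the true value is another matter. Worked on this step, -51.4 kcal/mol less 2.1 kcal/mol makes -53.5 kcal/mol: the value at ωB97M-V/def2-TZVP, to the tenth.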